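How high is the barrier of the step `Cc1cn(c(C)c1/[CH:1]=[CH:8]/[C:6](c1c(C)sc(C)c1)=O)-c1ccccc1.[S-:3]CCO>>[O-]/[C:6](c1c(C)sc(c1)C)=[CH:8]/[C@H:1]([S:3]CCO)c1c(cn(c1C)-c1ccccc1)C`, and how long is the forming bond at its transition state?

The forecaster saw the structures, the bonds that change, the level, the medium and the question; it saw no number of the calculation. The drawing shows a conjugate addition of a thiolate to an unsaturated carbonyl compound. In the substrate, the carbonyl carbon C6 carries a thiophene ring and is joined to C8, and C8 is double-bonded to C1, which bears a pyrrole ring. In the hydroxyethanethiolate, S3 carries the negative charge. Between the drawn structures, C1-S3 forms, C8-C1 and the carbonyl C6-O bond fall to single bonds and C6-C8 becomes a double bond. The negative charge is drawn on the oxygen of C6 in the product.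

The forecaster reasoned that a soft and polarizable thiolate should add easily. Several features of the substrate were expected to raise the barrier. It reasoned that the electron-rich pyrrole ring on C1 would lower the electrophilicity of that carbon. The forecaster thought that addition would cost the conjugation of that ring. The two methyl groups beside the ring's point of attachment should hinder the approach and twist the ring. The thiophene ring should donate somewhat and make the ketone a poorer acceptor of charge. The forecaster assumed that the thiolate charge would be held well before the attack and that part of this hold would have to be given up. The forecaster expected C1-S3 to be long at the saddle point for so soft and diffuse a nucleophile.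

The zero is the complex of the two partners, in gas-phase electronic energy. The energies and coordinates were taken from OrbMol v2, a neural network potential. The potential approximates ωB97M-V with def2-TZVPD. A small network trained on like steps at the potential's target DFT level corrected geometries and energies alike.

The computation gives a 4.5 kcal/mol barrier. The blind guess of 9.0 kcal/mol for the barrier came out 4.5 kcal/mol too high. Next comes a 0.3 kcal/mol reaction energy between the minima at either end. One arrangement and conformer of the partners was followed, and a lower one may exist.

Now the bonds. GFN2-xTB supplied charges and Wiberg bond orders. The optimised structure shows a C1-S3 bond order of 0.37 at the saddle point, a C8-C1 bond order of 1.44 and a C6-C8 bond order of 1.25. The hydroxyethanethiolate has given up electron density at the transition state, and the substrate has taken up electron density at the saddle point.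

For the length of the new bond, the reference is C1-S3 measuring 1.89 Å at the product end. Against this stands C1-S3 measuring 2.39 Å at the saddle point. The forecast of 2.40 Å for C1-S3 was 0.01 Å too long. A hydrogen bond that is not drawn joins a hydroxyl hydrogen to S3 at all three points.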